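Look at what the drawing carries before asking anything of it: `[C:8](Cn1c2c(nc1-n1nccn1)c(N)nc(n2)C#CCCCCCC)#[CH:9].C(c1ccc(F)cc1)[N:3]=[N+:7]=[N-:4]>>c1cc(ccc1F)C[n:3]1[n:7][n:4][c:8](Cn2c3c(c(N)nc(n3)C#CCCCCCC)nc2-n2nccn2)[cH:9]1`. C9 is the terminal carbon of the triple bond and bears a hydrogen. C8 bears a methylene group, and that methylene is bonded to a ring nitrogen of the substrate. On the other partner, N3 carries the methylene of the fluorobenzyl group, N7 is the central nitrogen and N4 is the terminal nitrogen. Which bonds must form? Two bonds form: C9-N3 and C8-N4. In the product these atoms are part of a new ring. This is a cycloaddition of an azide to a terminal alkyne that gives the 1,4-triazole.

What can the drawing say about the barrier and the geometry? The forecaster had the structures, the changing bonds, the method and the questions, but no number. The forecaster judged the alkyne to be unactivated. It reasoned that the nitrogen on the propargylic carbon would lower the barrier only modestly. The forecaster argued that the remote fluorine would have almost no effect. It expected the main cost to be bending the azide and the alkyne. The forecaster expected the two large partners to stack and gain attraction. It reasoned that this contact would raise the barrier somewhat. The forecaster expected C9-N3 to be the shorter forming bond since C9 was unhindered and N3 should carry the larger share of the azide's highest occupied orbital. It expected C8-N4 to be the longer one since C8 bore the large group on its methylene. Both energies and geometries were computed with a neural network potential, OrbMol v2. The potential was built to copy ωB97M-V/def2-TZVPD. A small network taught on related steps at the potential's target DFT level corrected both geometries and energies.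

How far apart do the reacting atoms stand at the saddle point? The optimised structure shows C9-N3 measuring 2.12 Å and C8-N4 at 2.16 Å at the saddle point. The guess of 2.08 Å for C9-N3 turned out 0.04 Å too short. As for the other new bond, the forecast of 2.27 Å for C8-N4 came out 0.11 Å too long.

A distance alone leaves open how much bonding exists across each gap. The charges and the Wiberg bond orders were taken from GFN2-xTB. The computation yields C9-N3 with a bond order of 0.27 at the saddle point and C8-N4 with a bond order of 0.26. What of the bonds inside each partner, whose order falls? The alkyne part shows C9-C8 with a bond order of 2.59. The azide part shows N3-N7 with a bond order of 1.45 and N7-N4 with a bond order of 2.11.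

One question remains: how high is the saddle point, and where does the step finish? Barriers count from the complex of both partners, in gas-phase electronic energy. The computation returns a barrier that comes to 22.3 kcal/mol. The blind guess of 23.0 kcal/mol for the barrier ended up 0.7 kcal/mol too high. On the product side comes a reaction energy of -70.9 kcal/mol, between the minima at either end. One arrangement and conformer of the partners was followed, and a lower one may exist.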